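What sits on the reacting atoms? In `C=CC[N:9]=[N+:1]=[N-:6].C[C:3]#[C:7]c1ccco1>>C=CC[n:9]1[n:1][n:6][c:3](C)[c:7]1-c1ccco1`, N9 carries the allyl group, C3 a methyl group and C7 a furyl ring. As drawn, from left to right, this step is a 1,3-dipolar cycloaddition of an azide to an alkyne. Two new bonds form, N9-C7 and N6-C3. The product holds a triazole ring of five atoms, with the furyl ring on C7 beside the allyl group on N9.

How hard should that closure be? From these structures one would expect a slow addition. The forecaster reasoned that the azide was a modest dipole and that the alkyne lacked strong activation. It expected the frontier orbitals of this pair to be poorly matched. The furyl ring should help a little through conjugation with the triple bond. The forecaster judged that furyl beside the substituted nitrogen was the harder arrangement, and that the barrier should sit toward the upper end of its range. And the energy of the whole step? The forecaster expected it to be strongly negative, with two pi bonds traded for two new bonds. It reasoned that the new triazole ring would add to the gain and that the azide's lost stabilisation would be the smaller cost.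

What has to be fixed before any number means anything? The convention: unless something else is named, an energy here is an electronic energy at ωB97M-V/def2-TZVP on geometries from B3LYP-D3(BJ)/def2-SVP in the gas phase and a barrier is counted from the separated molecules. For the saddle point, the calculation gives a barrier of 19.6 kcal/mol at ωB97M-V/def2-TZVP//B3LYP-D3(BJ)/def2-SVP in the gas phase, in electronic energy, above the separated molecules. The blind forecast of 25.0 kcal/mol for the barrier in electronic energy above the separated molecules at ωB97M-V/def2-TZVP//B3LYP-D3(BJ)/def2-SVP in the gas phase turned out 5.4 kcal/mol too high.

Does zero-point energy alter that picture? Adding it brings a barrier of 20.4 kcal/mol at ωB97M-V/def2-TZVP//B3LYP-D3(BJ)/def2-SVP in the gas phase, in electronic energy with zero-point energy, above the separated molecules. At B3LYP-D3(BJ)/def2-SVP in the gas phase, electronic energy with zero-point energy in place of electronic energy moves the barrier, counted from the separated molecules, by 0.8 kcal/mol: the two values count as about the same.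

Next comes enthalpy. The enthalpy of activation is the heat content of the saddle point minus that of the separated molecules, with vibrational, rotational and translational energy counted on top of the electronic energy. The saddle point stands at a barrier of 19.9 kcal/mol at ωB97M-V/def2-TZVP//B3LYP-D3(BJ)/def2-SVP in the gas phase, in enthalpy, above the separated molecules. At B3LYP-D3(BJ)/def2-SVP in the gas phase, enthalpy in place of electronic energy moves the barrier, counted from the separated molecules, by 0.3 kcal/mol: the two values count as about the same.

What of free energy? Here the calculation has a barrier of 33.2 kcal/mol at ωB97M-V/def2-TZVP//B3LYP-D3(BJ)/def2-SVP in the gas phase, in free energy (harmonic, 1 atm), above the separated molecules. At B3LYP-D3(BJ)/def2-SVP in the gas phase, free energy (harmonic, 1 atm) in place of electronic energy raises the barrier, counted from the separated molecules, by 13.6 kcal/mol.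

Do the low modes matter? Their treatment after Grimme yields a barrier of 34.0 kcal/mol at ωB97M-V/def2-TZVP//B3LYP-D3(BJ)/def2-SVP in the gas phase, in free energy (low modes after Grimme, 1 atm), above the separated molecules. At B3LYP-D3(BJ)/def2-SVP in the gas phase, free energy (low modes after Grimme, 1 atm) in place of electronic energy raises the barrier, counted from the separated molecules, by 14.4 kcal/mol.

One question remains on this side: the standard state. The harmonic treatment now yields a barrier of 31.3 kcal/mol at ωB97M-V/def2-TZVP//B3LYP-D3(BJ)/def2-SVP in the gas phase, in free energy (harmonic, 1 M), above the separated molecules. The Grimme treatment yields a barrier of 32.1 kcal/mol at ωB97M-V/def2-TZVP//B3LYP-D3(BJ)/def2-SVP in the gas phase, in free energy (low modes after Grimme, 1 M), above the separated molecules.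

Where does the step lead? The path ends at a reaction energy of -70.8 kcal/mol at ωB97M-V/def2-TZVP//B3LYP-D3(BJ)/def2-SVP in the gas phase, in electronic energy, between the minima at the two ends of the path. The same minima give a reaction energy of -68.4 kcal/mol at B3LYP-D3(BJ)/def2-SVP in the gas phase, in electronic energy, between the minima at the two ends of the path. The relaxed molecules give a reaction energy of -74.5 kcal/mol at ωB97M-V/def2-TZVP//B3LYP-D3(BJ)/def2-SVP in the gas phase, in electronic energy, between the separate, relaxed molecules of the two sides. The blind forecast of -62.0 kcal/mol for the reaction energy in electronic energy between the separate, relaxed molecules of the two sides at ωB97M-V/def2-TZVP//B3LYP-D3(BJ)/def2-SVP in the gas phase turned out 12.5 kcal/mol too high.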